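`C[Si](C)(C)[C:3]1=[C:1](C)[N:8](C)[C:9](=[O:5])[C:7]1=O`

A trimethylsilyl group sits on C3, a methyl group on C1 and another methyl group on N8 in the ring on the left of this reaction: `C[Si](C)(C)[C:3]1=[C:1](C)[N:8](C)[C:9](=[O:5])[C:7]1=O>>C[Si](C)(C)[C:3](/[C:1](C)=[N:8]/C)=[C:7]=O.[C-:9]#[O+:5]`. The step drawn here, read from left to right, is a loss of carbon monoxide from a pyrrole-2,3-dione to an imidoylketene.

The molecule on the left is a five-membered ring of four carbons and one nitrogen. C3 and C1 share the carbon-carbon double bond of the ring. C3 is also bonded to C7, a ketone carbonyl carbon. C7 is bonded to C9, an amide carbonyl carbon that carries O5 and is bonded to N8. Two molecules stand on the right. One is an open chain: C3 and C7 belong to a ketene, and C1 and N8 form an imine. The other is carbon monoxide, made of C9 and O5, with a formal negative charge on C9 and a formal positive charge on O5. N8-C9 breaks and C9-C7 breaks. No new bond joins two atoms that were apart on the left. C7-C3 rises to a double bond, N8-C1 rises to a double bond, and C3-C1 drops to a single bond. C9-O5, drawn double in the ring, is drawn triple in carbon monoxide.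

The geometries come from B3LYP-D3(BJ)/def2-SVP and stay the same at both levels; the energies are electronic, in the gas phase; by reaction energy is meant the difference between the separate, relaxed molecules of the two sides. This step's reaction energy is 35.3 kcal/mol at B3LYP-D3(BJ)/def2-SVP and 25.3 kcal/mol at ωB97M-V/def2-TZVP; that is a shift of -10.0 kcal/mol. Over 226 counted steps of this class, shifts run from -11.2 kcal/mol to -9.6 kcal/mol in eight cases of ten, with a median of -10.5 kcal/mol; this step is among those counted and lies inside that span. As to a further step of the class, its reaction energy at B3LYP-D3(BJ)/def2-SVP less 10.5 kcal/mol stands for the one at ωB97M-V/def2-TZVP, usually to within 0.9 kcal/mol, as far as that span reaches from the median; that margin is on the change of level alone. On this step: 35.3 kcal/mol less 10.5 kcal/mol gives 24.8 kcal/mol; the calculation at ωB97M-V/def2-TZVP has 25.3 kcal/mol, a gap of 0.5 kcal/mol, inside the margin.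

How often such an estimate holds was counted on some computed cases of the class; for further cases it may hold less often.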